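`O=CC[C@:3]1(F)[N:2]=[N:8]1`

What does the path look like when this three-membered ring loses its two nitrogen atoms, where does its transition state lie, and how high is its barrier?

C3 carries a fluorine atom and a methylene group, and the methylene group leads on to an aldehyde group. C3 is also bonded to N2 and to N8, and N2 and N8 are joined by a double bond, so C3, N2 and N8 make up a three-membered ring. The aldehyde group stands outside that ring, with the methylene group between it and C3. C3 has four bonds in the reactant: one to fluorine, one to the methylene group, and one each to N2 and N8.

The step as drawn is `O=CC[C@:3]1(F)[N:2]=[N:8]1>>O=CC[C:3]F.[N:2]#[N:8]`. The step drawn here, read from left to right, is a loss of dinitrogen from a diazirine to a carbene.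

Reading the two sides against each other, C3-N2 breaks and C3-N8 breaks, which takes both ring bonds away from C3. N2-N8 rises to a triple bond in the drawn product, and the two nitrogen atoms leave as a molecule of their own. C3 keeps the fluorine atom and the methylene group, and the aldehyde group stands as drawn on both sides.

What stays open is what the path does between these two ends. To follow it, two conventions are needed. In what comes now, unless the sentence names something else, read every energy as electronic energy at B3LYP-D3(BJ)/def2-SVP in the gas phase and every barrier as measured from the minimum at the reactant end of the path. Likewise, bond orders are Wiberg bond orders in the IAO basis. The path has a single stage.

Look at C3 and its bonds to N2 and N8: the point at 4% of the stretch of the path in which the bonds change has an electronic energy at B3LYP-D3(BJ)/def2-SVP in the gas phase of 16.5 kcal/mol above the minimum at the reactant end of the path, with 1.63 Å for C3-N2 (bond order 0.86), 1.48 Å for C3-N8 (0.96).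

How far along the stretch does the transition state lie? The transition state lies at 36% of the stretch of the path in which the bonds change.

How high does that transition state stand above the reactant? The calculation arrives at a barrier that comes to 34.2 kcal/mol in electronic energy above the minimum at the reactant end of the path at B3LYP-D3(BJ)/def2-SVP in the gas phase. Beside it stands a barrier that comes to 35.7 kcal/mol in electronic energy above the minimum at the reactant end of the path at ωB97M-V/def2-TZVP//B3LYP-D3(BJ)/def2-SVP in the gas phase.

Is the transition state early or late, going by the two breaking bonds? Early or late is judged here by the bond orders: on average the two breaking bonds have come 37% of their way at the transition state (early under 40%, late over 60%), which makes it early; the place on the way, in per cent of the stretch, is a second measure.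

C3-N2 and C3-N8 are again the bonds to look at: the point at 48% of the stretch of the path in which the bonds change has an electronic energy at B3LYP-D3(BJ)/def2-SVP in the gas phase of 32.1 kcal/mol above the minimum at the reactant end of the path, with 2.17 Å for C3-N2 (bond order 0.38), 1.84 Å for C3-N8 (0.50).

From the point at 48% of that stretch the energy has 21.3 kcal/mol yet to fall to the minimum at the product end of the path. The step as drawn carries a 10.8 kcal/mol reaction energy in electronic energy between the minima at the two ends of the path at B3LYP-D3(BJ)/def2-SVP in the gas phase.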